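On seeing the structures, the forecaster's first thought would go to the four-carbon unit at one end of the chain and the alkene at the other. The step as drawn is `FC(F)(F)O[C:2](/[CH:9]=[CH:3]/CCCC[CH:4]=[CH2:7])=[CH2:1]>>FC(F)(F)O[C:2]1=[CH:9][C@H:3]2CCCC[C@H:4]2[CH2:7][CH2:1]1`.

The step drawn here, read from left to right, is an intramolecular Diels-Alder reaction.

C1 is a methylene end, and C2 carries the trifluoromethoxy group through its oxygen. C9 and C3 complete the four-carbon unit, four methylene groups link C3 to C4, and C7 is the terminal carbon of the alkene. C3-C4 and C1-C7 form, C9-C2 rises to a double bond, and C3-C9, C2-C1 and C4-C7 drop to single bonds. The product has two six-membered rings that share one bond.

The forecaster reasoned that the trifluoromethoxy group would do little to polarize the diene. It judged that the oxygen lone pairs would donate weakly and that the three fluorines would pull against them. The forecaster thought that the alkene between C4 and C7 would bring no activation of its own. The forecaster expected a thermal, nearly neutral cycloaddition with neither partner activated. It reasoned that the barrier should be that of such an event, lowered a little by the donor character of the oxygen.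

The forecaster then turned to the two forming bonds. It expected only mild asynchronicity, since the tether should let the two ends meet easily. C3-C4 should be somewhat the shorter of the two, since its more substituted carbons would be held close by the chain. C1-C7, between the two terminal methylenes, should trail and be the longer. The forecaster assumed that the product would lie only modestly below the reactant. The transition state should then sit central between the two.

The height of the climb comes first. Barriers are counted from the reactant at its lowest located minimum; unless something else is named they are given in electronic energy, in the gas phase, at ωB97M-V/def2-TZVP//B3LYP-D3(BJ)/def2-SVP. The calculation gives a barrier in electronic energy above the reactant at its lowest located minimum at ωB97M-V/def2-TZVP//B3LYP-D3(BJ)/def2-SVP in the gas phase that comes to 25.2 kcal/mol. The blind forecast of 26.0 kcal/mol for the barrier in electronic energy above the reactant at its lowest located minimum at ωB97M-V/def2-TZVP//B3LYP-D3(BJ)/def2-SVP in the gas phase was 0.8 kcal/mol too high, which counts as a hit. For the step as a whole there is a reaction energy in electronic energy between the separate, relaxed molecules of the two sides at ωB97M-V/def2-TZVP//B3LYP-D3(BJ)/def2-SVP in the gas phase that comes to -44.1 kcal/mol. At this level, the product lies further below the reactant than the forecaster assumed.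

The saddle point itself has a single imaginary frequency of 485i cm-1. Its optimised structure has C3-C4 at 2.30 Å at the transition state. The forecast of 2.20 Å for C3-C4 was 0.10 Å too short, which counts as a hit. For the bond between the terminal carbons, the same structure has C1-C7 at 2.26 Å. The forecast of 2.32 Å for C1-C7 was 0.06 Å too long, which counts as a hit. C3-C4 at the transition state, 2.30 Å, is longer than C1-C7, 2.26 Å. The finished bonds stand at C3-C4 at 1.56 Å at the product end of the path and C1-C7 at 1.55 Å. Of the stretching of the two forming bonds in the imaginary mode, C3-C4 makes up 44%, and of the stretching of the two forming bonds in the imaginary mode, C1-C7 makes up 56%.

The next question is how far the bonds have come. Here, by bond order is meant the Wiberg bond order in the IAO basis, by charge the IAO charge, at B3LYP-D3(BJ)/def2-SVP. The two new bonds appear as C3-C4 with a bond order of 0.31 at the transition state and C1-C7 with a bond order of 0.36. Within the old framework stand C9-C2 with a bond order of 1.33 and C3-C9 with a bond order of 1.51. The remaining two are C2-C1 with a bond order of 1.50 and C4-C7 with a bond order of 1.56. The bond order of C3-C4 at the transition state, 0.31, and that of C1-C7, 0.36, are about the same. C3-C4 stands at 32% of its change in bond order at the transition state, and C1-C7 stands at 36% of its change in bond order. At the transition state, C1-C7 and C3-C4 are about equally far along, and the structure has a synchronicity of 0.95 at the transition state. The path runs in one stage. The two forming bonds have made 34% of their change in bond order on average at the transition state. On the place of the saddle point along the path: the blind forecast that the transition state would be central does not hold: the saddle point is early.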